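`CC(=O)N(C)[C:3]1=[C:6](C)[CH2:5]O[CH2:7]1`

I look at the drawing first. The reactant has a five-membered ring with one oxygen in it. C5 and C7 flank that oxygen, and each carries two hydrogens. H5 sits on C5 and H7 sits on C7. C3 and C6 share the ring's double bond. C6 bears a methyl group, next to C5. C3 bears an amide nitrogen with a methyl group and an acetyl group, next to C7.

Here is the step: `CC(=O)N(C)[C:3]1=[C:6](C)[CH2:5]O[CH2:7]1>>CC(=O)N(C)[c:3]1[c:6](C)[cH:5]o[cH:7]1.[H][H]`.

As drawn, from left to right, this step is a loss of dihydrogen from a five-membered ring (a 1,4-elimination across the ring).

I fix what changes. H5-H7 forms. H5-C5 and C7-H7 break. C6-C3 drops to a single bond, while C5-C6 and C3-C7 each rise to a double bond. The right side shows a furan ring and dihydrogen.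

How hard is this? The forecaster expected both hydrogens to lean toward each other over the ring, and it expected heavy stretching of the two breaking bonds. It judged that geometry to be very demanding. The forecaster reasoned that the methyl and amide groups would matter little for the barrier, since they sit on carbons that lose no hydrogen. On the energy of the two sides, the forecaster reasoned that the new furan ring would have to pay for trading two carbon-hydrogen bonds for one bond between the hydrogens and one extra carbon-carbon pi bond. It expected the step to be uphill in electronic energy.

Now I need a number. Unless something else is named, barriers are counted from the reactant at its lowest located minimum and given in electronic energy, in the gas phase, at ωB97M-V/def2-TZVP//B3LYP-D3(BJ)/def2-SVP. The calculation finds a barrier that comes to 55.1 kcal/mol in electronic energy above the reactant at its lowest located minimum at ωB97M-V/def2-TZVP//B3LYP-D3(BJ)/def2-SVP in the gas phase. The blind forecast of 50.0 kcal/mol for the barrier in electronic energy above the reactant at its lowest located minimum at ωB97M-V/def2-TZVP//B3LYP-D3(BJ)/def2-SVP in the gas phase lies 5.1 kcal/mol under the calculated value.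

I keep that saddle point and change the kind of energy. Zero-point energy comes first, and I get a barrier that comes to 50.5 kcal/mol in electronic energy with zero-point energy above the reactant at its lowest located minimum at ωB97M-V/def2-TZVP//B3LYP-D3(BJ)/def2-SVP in the gas phase.

The enthalpy of activation is the difference in heat content between the saddle point and the reactant, with thermal terms included.

For enthalpy I have a barrier that comes to 50.1 kcal/mol in enthalpy above the reactant at its lowest located minimum at ωB97M-V/def2-TZVP//B3LYP-D3(BJ)/def2-SVP in the gas phase. Free energy gives a barrier that comes to 50.9 kcal/mol in free energy (harmonic, 1 atm) above the reactant at its lowest located minimum at ωB97M-V/def2-TZVP//B3LYP-D3(BJ)/def2-SVP in the gas phase. With the Grimme treatment of low modes I note a barrier that comes to 50.8 kcal/mol in free energy (low modes after Grimme, 1 atm) above the reactant at its lowest located minimum at ωB97M-V/def2-TZVP//B3LYP-D3(BJ)/def2-SVP in the gas phase. I switch the standard state and write down a barrier that comes to 50.9 kcal/mol in free energy (harmonic, 1 M) above the reactant at its lowest located minimum at ωB97M-V/def2-TZVP//B3LYP-D3(BJ)/def2-SVP in the gas phase. The Grimme treatment there leaves a barrier that comes to 50.8 kcal/mol in free energy (low modes after Grimme, 1 M) above the reactant at its lowest located minimum at ωB97M-V/def2-TZVP//B3LYP-D3(BJ)/def2-SVP in the gas phase.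

Next I hold the structures fixed and change the method. Level after level on the same structures (the saddle point and the minima on both sides, from B3LYP-D3(BJ)/def2-SVP), the barrier in electronic energy above the reactant at its lowest located minimum in the gas phase reads 52.0 kcal/mol at B3LYP-D3(BJ)/def2-SVP, 53.8 kcal/mol at B3LYP-D3(BJ)/def2-TZVP, 56.8 kcal/mol at M06-2X/6-311+G(d,p), 52.1 kcal/mol at PBE0-D3(BJ)/def2-TZVP and 55.1 kcal/mol at ωB97M-V/def2-TZVP. I take the level of the geometry as my reference. In electronic energy in the gas phase, the change from B3LYP-D3(BJ)/def2-SVP to B3LYP-D3(BJ)/def2-TZVP//B3LYP-D3(BJ)/def2-SVP raises the barrier, counted from the reactant at its lowest located minimum, by 1.8 kcal/mol. Then, in electronic energy in the gas phase, the change from B3LYP-D3(BJ)/def2-SVP to M06-2X/6-311+G(d,p)//B3LYP-D3(BJ)/def2-SVP raises the barrier, counted from the reactant at its lowest located minimum, by 4.8 kcal/mol. Last, in electronic energy in the gas phase, the change from B3LYP-D3(BJ)/def2-SVP to PBE0-D3(BJ)/def2-TZVP//B3LYP-D3(BJ)/def2-SVP moves the barrier, counted from the reactant at its lowest located minimum, by 0.1 kcal/mol: the two values count as about the same.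

Where does the step lead? It has a reaction energy of 15.6 kcal/mol in electronic energy between the minima at the two ends of the path at ωB97M-V/def2-TZVP//B3LYP-D3(BJ)/def2-SVP in the gas phase. It shows a reaction energy of 14.1 kcal/mol in electronic energy between the minima at the two ends of the path at B3LYP-D3(BJ)/def2-SVP in the gas phase. It also carries a reaction energy of 16.7 kcal/mol in electronic energy between the separate, relaxed molecules of the two sides at ωB97M-V/def2-TZVP//B3LYP-D3(BJ)/def2-SVP in the gas phase. The blind forecast of 14.0 kcal/mol for the reaction energy in electronic energy between the separate, relaxed molecules of the two sides at ωB97M-V/def2-TZVP//B3LYP-D3(BJ)/def2-SVP in the gas phase lies 2.7 kcal/mol under the calculated value.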